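Two new bonds have to form between `[CH:7]#[N+:1][S-:3]` and `FC(F)(F)[N:4]=[CH2:5]`, and as drawn neither molecule has to lose a bond outright. Let us read the ends. The dipole runs C7, N1, S3, with a formal plus on N1 and a formal minus on S3, and C7 carries one hydrogen. The other molecule has a double bond between N4 and C5, with the trifluoromethyl group on N4 and two hydrogens on C5. Whatever else happens, C5-N4 drops to a single bond. C7-N1 is drawn triple on the left and double on the right.

Now the fork. C7 and S3 each need a partner from C5 and N4, and there are two ways to pair them. In one pairing, C7-C5 and S3-N4 form, and the ring closes to `FC(F)(F)[N:4]1[CH2:5][CH:7]=[N:1][S:3]1`, where sulfur is bonded to both nitrogens. The carbon to dipole carbon path: this way round is one of two ways in which these two partners could add; calculation alone does not settle which way such partners take in an experiment. In the other pairing, the carbon to dipole sulfur path, C7-N4 and S3-C5 form, and the ring closes to `FC(F)(F)[N:4]1[CH:7]=[N:1][S:3][CH2:5]1`, where sulfur is bonded to N1 and C5. Both products are five-membered rings.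

That leaves us with three questions on the board. How far have the new bonds come at each transition state? How evenly does each pair of bonds share that progress? And how high is each barrier?

For talking about progress we need a yardstick: by bond order is meant the Wiberg bond order in the IAO basis, by charge the IAO charge, at B3LYP-D3(BJ)/def2-SVP. We bring C5 in towards C7 and stop at the saddle point, where the two forming bonds have made 30% of their change in bond order on average at the transition state of the carbon to dipole carbon path. This saddle point has a synchronicity of 0.77 at the transition state of the carbon to dipole carbon path. Now we bring C5 in towards S3 and stop again: the two forming bonds have made 27% of their change in bond order on average at the transition state of the carbon to dipole sulfur path. Here we find a synchronicity of 0.91 at the transition state of the carbon to dipole sulfur path, and at the transition state of the carbon to dipole sulfur path, S3-C5 and C7-N4 are about equally far along. Placing both saddle points on their paths, the transition state is early in both paths.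

Next come the heights of the two saddle points. The setting, unless another is named: electronic energy, ωB97M-V/def2-TZVP//B3LYP-D3(BJ)/def2-SVP, the gas phase; a barrier is measured from the separated molecules. With both structures on the board, going from the carbon to dipole carbon path to the carbon to dipole sulfur path lowers the barrier in electronic energy above the separated molecules at ωB97M-V/def2-TZVP//B3LYP-D3(BJ)/def2-SVP in the gas phase by 8.6 kcal/mol, from 11.1 kcal/mol to 2.5 kcal/mol. For the fork we drew, the carbon to dipole sulfur path is favoured over the carbon to dipole carbon path, of the paths computed. Beyond the saddle points lie the two rings, and here the reaction energy in electronic energy between the separate, relaxed molecules of the two sides at ωB97M-V/def2-TZVP//B3LYP-D3(BJ)/def2-SVP in the gas phase on the carbon to dipole carbon path, -42.0 kcal/mol, is higher than that on the carbon to dipole sulfur path, -50.7 kcal/mol. The energies from the geometry optimisations give us a second look at the barriers: the barrier in electronic energy above the separated molecules at B3LYP-D3(BJ)/def2-SVP in the gas phase on the carbon to dipole carbon path, 5.9 kcal/mol, is higher than that on the carbon to dipole sulfur path, -1.0 kcal/mol.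

What sets the two saddle points apart? We start with progress: the mean share of their change in bond order that the two forming bonds have made at the transition state of the carbon to dipole carbon path, 30%, and that at the transition state of the carbon to dipole sulfur path, 27%, are about the same. We turn to evenness: the synchronicity at the transition state of the carbon to dipole carbon path, 0.77, is smaller than that at the transition state of the carbon to dipole sulfur path, 0.91.

Then we go round the four reacting atoms and read their charges. At one saddle point, N4 and C5 carry -0.34 e on N4 at the transition state of the carbon to dipole carbon path and -0.12 e on C5. At the other saddle point, they carry -0.32 e on N4 at the transition state of the carbon to dipole sulfur path and -0.10 e on C5. On the sulfur of the dipole, the charge on S3 at the transition state of the carbon to dipole sulfur path, 0.02 e, is more negative than that at the transition state of the carbon to dipole carbon path, 0.19 e. At the carbon end of the dipole, the charge on C7 at the transition state of the carbon to dipole carbon path, -0.06 e, is more negative than that at the transition state of the carbon to dipole sulfur path, 0.02 e.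

Does the charge on C7 at the transition state go along with the barrier in this pair?

In this pair the lower barrier in electronic energy above the separated molecules at ωB97M-V/def2-TZVP//B3LYP-D3(BJ)/def2-SVP in the gas phase goes with the more positive charge on C7 at the transition state.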